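What happens to the atoms in this step, and how far does its barrier move between two kinds of calculation?

Let us begin with the drawing, `COC(=O)[C:4](/[CH:8]=[N:6]/c1ccccc1OC)=[N+:5]=[N-:3]>>COC(=O)[c:4]1[cH:8][n:6](-c2ccccc2OC)[n:3][n:5]1`, and look at what sits on the reacting atoms. The step drawn here, read from left to right, is a ring closure of an alpha-diazoimine to a 1,2,3-triazole.

Start with C4 in the reactant, `COC(=O)[C:4](/[CH:8]=[N:6]/c1ccccc1OC)=[N+:5]=[N-:3]`. It carries three things: the methyl ester group, the carbon C8, and the diazo unit, whose nitrogens are N5 and N3. N5 is the inner nitrogen, bonded to C4 and drawn with the positive charge. N3 is the terminal nitrogen, drawn with the negative charge, and its one neighbour is N5. C8 bears one hydrogen and is joined to C4 by a single bond and to N6 by a double bond. N6 is the imine nitrogen, and its other neighbour is a phenyl ring with a methoxy group on the ring carbon next to the point of attachment. That phenyl ring is the one ring in the reactant as drawn.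

Now read the atoms N3, N5, C4, C8 and N6 as an open chain, with N3 and N6 at its two ends. The step has one molecule on each side, so the new bond joins the two ends of the same chain. N6-N3 forms. N6-C8 and C4-N5 drop to single bonds, and C8-C4 gains double-bond character.

The product, `COC(=O)[c:4]1[cH:8][n:6](-c2ccccc2OC)[n:3][n:5]1`, holds a new five-membered ring and carries no formal charges as drawn. N6 now bears C8, N3 and the methoxyphenyl group, while C4 still bears the ester group and C8 its hydrogen.

Both barriers are electronic energies in the gas phase, counted from the reactant at its lowest located minimum, on geometries from B3LYP-D3(BJ)/def2-SVP. Between B3LYP/def2-SVP and B3LYP-D3(BJ)/def2-SVP this step's barrier moves by -0.7 kcal/mol: from 6.2 kcal/mol to 5.5 kcal/mol. Eight of ten of the 64 steps of its class computed alike show a move between -1.0 kcal/mol and +0.2 kcal/mol, with a median of -0.6 kcal/mol: this step lies inside that span. For a next step of this class computed alike: add the class's median to the barrier at B3LYP/def2-SVP and allow for 0.8 kcal/mol: so near the sum came to the barrier at B3LYP-D3(BJ)/def2-SVP in eight of ten or more of these steps. For this step too the sum came within the allowance: 5.6 kcal/mol, 0.1 kcal/mol from its barrier at B3LYP-D3(BJ)/def2-SVP.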